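The forecaster's first thought on seeing the structures would be to ask which atoms have to change partners. The reaction as drawn is `C/[CH:9]=[CH:2]\O.C=[C:1](C)[NH:4]N>>C=[C:1](C)[C@H:9](C)[C@H:2](O)[NH:4]N`. Partner A is `C=[C:1](C)[NH:4]N`, which bears C1 and N4, and partner B is `C/[CH:9]=[CH:2]\O`, which bears C2 and C9. Reading across the arrow, C1-C9 forms, N4-C2 forms and N4-C1 breaks, while C2-C9 drops to a single bond. C1 keeps its double bond to the methylene end and its methyl group, C2 keeps the hydroxyl group, C9 keeps its methyl group and N4 keeps the second nitrogen. Four atoms are involved in the exchange: C1, N4, C2 and C9.

The forecaster reasoned that these four atoms would join in a single ring and swap partners in one concerted event. The forecaster judged that this arrangement would be electronically unfavourable, since the orbitals could not stay bonding all along the path. The forecaster thought that the polarities would match poorly as well. The forecaster argued that C9 should be the nucleophilic end of partner B and that it would have to attack the nitrogen-bearing C1, which the forecaster mistook for the electron-rich end of partner A; that end is in fact the methylene carbon. The nitrogen would have to reach C2, and the hydroxyl group there should already be donating electron density. The forecaster concluded that neither the hydroxyl group nor the hydrazino group could pull the path toward a clean polar mechanism. The barrier would then stay near the values associated with forbidden four-centre exchanges. The forecaster reasoned that bond making and bond breaking would be coupled through the same ring, so the transition state should be central. The forming C1-C9 bond was expected to exceed a normal single bond by the usual margin for carbon-carbon bond formation. The breaking N4-C1 bond was expected to be stretched substantially from its single-bond value and not yet severed.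

Energies come in now, on one footing: unless something else is named, an energy here is an electronic energy at ωB97M-V/def2-TZVP on geometries from B3LYP-D3(BJ)/def2-SVP in the gas phase, and a barrier is counted from the complex of the two partners. For the step itself, the calculation gives a barrier of 69.9 kcal/mol in electronic energy above the complex of the two partners at ωB97M-V/def2-TZVP//B3LYP-D3(BJ)/def2-SVP in the gas phase. The blind forecast of 46.0 kcal/mol for the barrier in electronic energy above the complex of the two partners at ωB97M-V/def2-TZVP//B3LYP-D3(BJ)/def2-SVP in the gas phase came out 23.9 kcal/mol too low. Across the whole step, the calculation arrives at a reaction energy in electronic energy between the minima at the two ends of the path at ωB97M-V/def2-TZVP//B3LYP-D3(BJ)/def2-SVP in the gas phase that comes to -11.2 kcal/mol. The path runs in one stage.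

Now the structure at the top of the climb, beginning with the new carbon-carbon contact. The optimised geometry has a C1-C9 distance of 1.77 Å at the transition state. The forecast of 2.10 Å for C1-C9 came out 0.33 Å too long. The bond being given up comes next. It begins with an N4-C1 distance of 1.41 Å at the reactant end of the path and stands at an N4-C1 distance of 1.54 Å at the transition state. The forecast of 1.95 Å for N4-C1 came out 0.41 Å too long. The new nitrogen-carbon contact shows an N4-C2 distance of 1.92 Å. For comparison, the two new bonds finish with a C1-C9 distance of 1.52 Å at the product end of the path and an N4-C2 distance of 1.44 Å.

Lengths give way to the electrons, and a word on terms belongs here: by bond order is meant the Wiberg bond order in the IAO basis, by charge the IAO charge, at B3LYP-D3(BJ)/def2-SVP. Where does the charge go? Partner B has given up 0.14 e of charge at the transition state, and partner A has taken up 0.14 e of charge at the transition state. The hydroxyl-bearing carbon shows 0.05 e on C2 at the reactant end of the path and then 0.17 e on C2 at the transition state. The nitrogen shows -0.24 e on N4 at the reactant end of the path and then -0.16 e on N4 at the transition state. On the orbital side, the gap from the HOMO of partner B to the LUMO of partner A at B3LYP-D3(BJ)/def2-SVP, 7.0 eV, is larger than the gap from the HOMO of partner A to the LUMO of partner B at B3LYP-D3(BJ)/def2-SVP, 6.6 eV.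

How far has each bond come? C1-C9 has covered 66% of the way to its product bond order at the transition state, and N4-C2 has covered 47% of the way to its product bond order. The bond order of C1-C9 at the transition state, 0.66, is larger than that of N4-C2, 0.48. For the bond being given up, N4-C1 has covered 22% of the way to its product bond order at the transition state. The double bond of partner B is left with a C2-C9 bond order of 1.11. The three forming and breaking bonds have made 45% of their change in bond order on average, and the calculation adds a synchronicity of 0.75 at the transition state. The blind forecast that the transition state would be central holds: the transition state is central.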